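In `C=[C:3]([C:5](N)=O)[C:1](C)=[C:2](N)N>>C=[C:3]=[C:1](C)[C:2](N)(N)[C:5](N)=O` the bond to be made is C5-C2 and the bond to be broken is C5-C3. A class means here the same pattern of bonds that form, break or change their order, between the same elements; its members are steps of two public data sets, computed anew. The reactant is an open-chain diene with four carbons in a row: a methylene carbon, C3, C1 and C2. Double bonds join the methylene carbon to C3 and C1 to C2, and the single bond C3-C1 links the two double bonds. C3 carries the amide carbon C5, which bears an amino group and a doubly bonded oxygen. C1 carries a methyl group, and C2 carries two amino groups. None of C1, C2 and C3 bears a hydrogen atom, and neither drawn molecule contains a ring. The unit that changes its place is the amide group: C5 leaves C3 and attaches to C2, the carbon on the other side of C1. C5 keeps its amino group and its oxygen throughout. In the same step, C3-C1 rises to a double bond and C2-C1 drops to a single bond. At the saddle point, the reacting atoms C5, C3, C1 and C2 form a ring of four atoms. The product is an allene, in which the methylene carbon, C3 and C1 stand in a run of two adjacent double bonds. C3 now bears nothing beyond its two doubly bonded neighbours, and C1 keeps its methyl group. C2 is now a saturated carbon bearing its two amino groups, the amide carbon C5 and C1. Gas phase, electronic energies, barriers from the minimum at the reactant end of the path; the geometries come from B3LYP-D3(BJ)/def2-SVP. 82.1 kcal/mol at M06-2X/def2-TZVP, 81.7 kcal/mol at ωB97M-V/def2-TZVP: this step's barrier moves by -0.4 kcal/mol between the two. Of its class 808 steps are computed alike: for them that move has a median of +0.4 kcal/mol, and eight of ten lie between -1.1 kcal/mol and +2.2 kcal/mol: this step lies inside that span. A small median move, +0.4 kcal/mol: what counts on a next step of this class computed alike is the allowance, 1.8 kcal/mol around the barrier at M06-2X/def2-TZVP with the median added: it held in eight of ten or more of these steps. For this step the sum is 82.5 kcal/mol and the barrier at ωB97M-V/def2-TZVP 81.7 kcal/mol: 0.8 kcal/mol apart, within the allowance; without the median added the miss is 0.4 kcal/mol; this step is one of the 808 steps counted.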